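`[RhH:1]<-1(<-[C-]#[O+])(<-[P](C(C)C)(C(C)C)C(C)C)(<-[C-:4]#[O+])<-[CH2:5]=[CH:3]1c1cc2c(c(n(c([nH]2)=O)NS(=O)(=O)C)=O)cc1`

The fused core stays the same on both sides of the step. A benzene ring shares an edge with a nitrogen ring that carries carbonyl groups. A ring nitrogen holds a further nitrogen, and that nitrogen carries a methylsulfonyl group. All of this rides along untouched. Rh1 also stays the metal centre throughout. I write the step out. `[RhH:1]<-1(<-[C-]#[O+])(<-[P](C(C)C)(C(C)C)C(C)C)(<-[C-:4]#[O+])<-[CH2:5]=[CH:3]1c1cc2c(c(n(c([nH]2)=O)NS(=O)(=O)C)=O)cc1>>[Rh:1](<-[P](C(C)C)(C(C)C)C(C)C)(<-[C-]#[O+])([C@H:3](c1cc2c(cc1)c(n(c(=O)[nH]2)NS(=O)(=O)C)=O)[CH3:5])<-[C-:4]#[O+]` The neural network potential OrbMol v2 produced energies and coordinates. I read the metal first. The ligands of Rh1 at the start include triisopropylphosphine and two carbon monoxide ligands. The phosphorus carries its isopropyl groups, and C4 is one of the carbonyl carbons. H1 sits directly on Rh1. C3 and C5 hold the metal together, side-on. C3 carries the benzene ring, and C5 is the bare end of the alkene. What happens here is a hydride shift from rhodium to the end carbon of a bound alkene. Now I track the atoms that move. In the drawing C5-H1 forms while Rh1-H1 and Rh1-C5 break. C3 keeps its bond to Rh1 and becomes an alkyl carbon with a hydrogen of its own. C5 ends as a methyl group on C3.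

The drawing leaves the path open, and I put it as questions. What must the alkene do before H1 can reach C5? The alkene starts turned across the bond from Rh1 to H1 and must line up on the way. How far has H1 travelled at the transition state? Rh1-H1 runs from 1.56 Å in the first minimum to 1.63 Å at the transition state. At the saddle point C5-H1 is 1.55 Å, in the second minimum 1.09 Å. Does the metal still hold the alkene there? Rh1-C5 is 2.30 Å at the saddle, and Rh1-C3 is 2.26 Å in the transition structure. Where does H1 stand relative to C3? The angle C3-Rh1-H1 is 77° at the saddle. What becomes of the alkene link? At the saddle point C3-C5 measures 1.41 Å; it is 1.40 Å in the first minimum and 1.54 Å in the second minimum. Does the carbonyl at C4 feel the change? Rh1-C4 runs from 1.94 Å in the first minimum to 1.97 Å in the transition structure and to 1.89 Å in the second minimum.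

OrbMol v2 approximates ωB97M-V/def2-TZVPD, and a small network trained at this level on similar steps corrected the electronic energies. I turn to the energies now. Gas-phase electronic energy is meant, measured from the starting form. I read a climb of 11.6 kcal/mol to the saddle point. The path was followed from a single initial conformer. Were other ligand arrangements tried? Forms with the ligands rearranged were not computed. Then I read the end of the step. The step ends 5.7 kcal/mol below its start. From the far side I count a return barrier of 17.3 kcal/mol. One last item goes on my page. Electronic energies contain no zero-point energy, and a hydrogen moves in this step.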